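`C[C@:2]1(c2ccc([N+](=O)[O-])cc2)[CH2:4][C:3](=O)[O:5]1`

Take the bonds C4-C3, C2-O5, C4-C2 and O5-C3, and read them in this reaction: `C[C@:2]1(c2ccc([N+](=O)[O-])cc2)[CH2:4][C:3](=O)[O:5]1>>C[C:2](c1ccc([N+](=O)[O-])cc1)=[CH2:4].O=[C:3]=[O:5]`. On the left stands one molecule, with a ring of four atoms. On the right stand two molecules, an alkene and carbon dioxide. Walk round the ring with me: C2 is joined to C4, C4 to C3, C3 to O5, and O5 back to C2. Which of these bonds have to go? Two bonds break, C4-C3 and C2-O5, and you can see that they stand opposite each other in the ring and share no atom. That leaves two pairs of ring atoms: C2 with C4, and C3 with O5.

And what has to be made? Nothing new has to be joined, because each pair is bonded in the reactant already. Instead, C4-C2 rises to a double bond, and O5-C3 rises to a double bond. Check the count at each end of the ring. At C3 the bond to C4 is traded for a second bond to O5, and at C2 the bond to O5 is traded for a second bond to C4.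

What do these atoms carry along? C3 is the carbonyl carbon, and its outer oxygen keeps its double bond, which gives carbon dioxide once O5 is doubly bonded too. C4 is a methylene group, and it stays one: no hydrogen moves anywhere in this reaction, and C4 becomes the methylene end of the alkene. C2 bears a methyl group and a benzene ring with a nitro group in the para position. It is the stereocentre of the reactant, and the alkene has no stereocentre at all. How high is the barrier to all of this?

Energies are electronic, at B3LYP-D3(BJ)/def2-SVP; the barrier is counted from the minimum at the reactant end of the path; each number in a solvent rests on single points at the gas-phase geometries and is set against the gas phase; 0.5 kcal/mol or less counts as about the same. For this step the calculation finds a barrier of 33.7 kcal/mol in the gas phase. The conductor-like model lowers the barrier by 4.3 kcal/mol in acetonitrile and lowers it by 2.3 kcal/mol in toluene. SMD lowers the barrier by 4.0 kcal/mol in acetonitrile and lowers it by 1.8 kcal/mol in toluene. For each solvent the two continuum models, the conductor-like one and SMD, give barriers within 0.5 kcal/mol of each other. By charge is meant the IAO charge. The labelled atoms are C2, C3, C4 and O5, the atoms of the ring as drawn in the reactant, where C4-C3 breaks, C2-O5 breaks, C4-C2 rises to a double bond and O5-C3 rises to a double bond. The labelled atoms bear 0.25 e more charge, whatever its sign, at the transition state than at the reactant end of the path. In every 100 steps computed alike whose labelled atoms bear over 0.10 e more charge, signs aside, at the transition state, acetonitrile in the conductor-like model lowers the barrier in 64, raises it in 16 and leaves it about the same in 20: this step belongs to the 64 with the lower barrier; in SMD acetonitrile lowers this step's barrier.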